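A: Start with the drawn reactant, `[N-:5]=[N+:8]=[N:4][c:2]1cccc(C2CC2)[n:9]1`. It is a pyridine ring with two substituents, and both stand on the ring carbons next to the ring nitrogen N9. The azide group stands on C2, attached through N4, and its chain runs on through N8 to the terminal N5. The cyclopropyl group stands on the other ring carbon next to N9.

B: What about the formal charges in that chain?

A: As drawn, N8 carries the plus and N5 carries the minus. N9 is uncharged.

B: So N9 and C2 are neighbours, and C2 holds the chain. What does the reaction do with those atoms?

A: Here it is in full, with labels: `c1cc(C2CC2)[n:9][c:2]([N:4]=[N+:8]=[N-:5])c1>>c1cc(C2CC2)[n:9]2[n:5][n:8][n:4][c:2]2c1`.

B: On the right N5 is bonded to N8 and to N9. On the left N5 has N8 as its only neighbour.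

A: Yes, N9-N5 is the new bond, and it closes a ring. The product, `c1cc(C2CC2)n2nnnc2c1`, has a five-membered ring of four nitrogens and one carbon, fused to the six-membered ring. The formal charges are gone from the drawing, and the cyclopropyl group stands unchanged. Both sides hold the same atoms.

A: As drawn, from left to right, this step is an azide-tetrazole ring closure.

B: Then the questions are plain. Where along the path does the transition state stand, how high is it, and how many stages does the path have? And how long is N9-N5 at each point we look at?

A: Let us walk it from the reactant end. In what comes, energies are given in electronic energy at B3LYP-D3(BJ)/def2-SVP in the gas phase, unless something else is named, and a barrier is counted from the minimum at the reactant end of the path. Likewise, the bond orders are of Wiberg's kind, in the IAO basis and the charges are IAO charges.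

B: The pair to watch is N9 and N5. Where do they stand at the opening point?

A: 3% into the stretch of the path in which the bonds change, the electronic energy at B3LYP-D3(BJ)/def2-SVP in the gas phase stands at 14.0 kcal/mol above the minimum at the reactant end of the path; N9-N5 is 2.44 Å long (bond order 0.10).

B: Next, the saddle point. Where does it lie?

A: The transition state lies at 49% of the stretch of the path in which the bonds change. Judged by how far the bond changes have come, the transition state is early.

B: And how high is it?

A: The climb comes out as a 20.3 kcal/mol barrier in electronic energy above the minimum at the reactant end of the path at B3LYP-D3(BJ)/def2-SVP in the gas phase. Beside it stands a 19.9 kcal/mol barrier in electronic energy above the minimum at the reactant end of the path at ωB97M-V/def2-TZVP//B3LYP-D3(BJ)/def2-SVP in the gas phase.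

B: How many stages are there on the way?

A: The path has a single stage.

B: Go back to the pair N9 and N5, then, and take the next point, in the middle of the stretch. What do the distance and its bond order look like there?

A: 50% into the stretch of the path in which the bonds change, the electronic energy at B3LYP-D3(BJ)/def2-SVP in the gas phase stands at 20.3 kcal/mol above the minimum at the reactant end of the path; N9-N5 is 1.96 Å long (bond order 0.47). At 50% of that stretch the path is not yet at its end: the energy there lies 18.3 kcal/mol above the minimum at the product end of the path. The step as a whole has a reaction energy in electronic energy between the minima at the two ends of the path at B3LYP-D3(BJ)/def2-SVP in the gas phase that comes to 2.0 kcal/mol. With the geometries unchanged, a better level, ωB97M-V/def2-TZVP, gives this step a reaction energy of -3.0 kcal/mol. In electronic energy the step is therefore downhill, not uphill.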